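`C[N:1](C)Cc1cccc(F)c1.[CH3:7][Br:9]`

Nitrogen N1 carries two methyl groups and a benzyl group, and the six-membered ring of that benzyl group bears a fluorine meta to the benzylic carbon. C7 is the carbon of methyl bromide, with three hydrogens and Br9 on it. The step as drawn is `C[N:1](C)Cc1cccc(F)c1.[CH3:7][Br:9]>>C[N+:1](C)(Cc1cccc(F)c1)[CH3:7].[Br-:9]`. As drawn, from left to right, this step is a Menshutkin reaction (an amine with an alkyl halide). N1 has no formal charge on the left of the arrow and a positive one on the right, and Br9 ends as bromide. N1-C7 forms and C7-Br9 breaks. The ring and its fluorine stand unchanged on both sides of the arrow.

The forecaster reasoned that the benzyl group and the meta-fluorine would pull some density from N1. It thought that methyl bromide would offer an open carbon for backside attack and a good leaving group. It reasoned that the polar medium would lower the cost of the developing ion pair. The forecaster judged the barrier from these points. It expected a single displacement with one transition state and no hidden intermediate. The forecaster pictured the methyl group between nitrogen and bromine at that transition state. The forecaster reasoned that a neutral amine giving charged products would place the transition state late. It reasoned that C7-Br9 would change before N1-C7 along the path.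

The path can now be followed from the reactant end. The level is B3LYP-D3(BJ)/ma-def2-SVP (with p functions on hydrogen) in a conductor-like polarizable continuum model of acetonitrile and the energies are given in electronic energy, unless something else is named; a barrier is counted from the complex of the two partners; the geometries were optimised in that medium too. By bond order is meant the Wiberg bond order in the IAO basis. The bonds to watch are N1-C7 and C7-Br9. 2% into the stretch of the path in which the bonds change, the electronic energy at B3LYP-D3(BJ)/ma-def2-SVP (with p functions on hydrogen) in a conductor-like polarizable continuum model of acetonitrile stands at 1.9 kcal/mol above the complex of the two partners; N1-C7 is 2.57 Å long (bond order 0.06), C7-Br9 is 2.03 Å long (0.91).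

Where does the transition state lie? The transition state comes at 36% of the stretch of the path in which the bonds change. The climb to that saddle point comes out as a 6.4 kcal/mol barrier in electronic energy above the complex of the two partners at B3LYP-D3(BJ)/ma-def2-SVP (with p functions on hydrogen) in a conductor-like polarizable continuum model of acetonitrile. Beside it stands an 11.0 kcal/mol barrier in electronic energy above the complex of the two partners at ωB97M-V/def2-TZVP//B3LYP-D3(BJ)/ma-def2-SVP (with p functions on hydrogen) in a conductor-like polarizable continuum model of acetonitrile. The blind forecast of 22.0 kcal/mol for the barrier in electronic energy above the complex of the two partners at B3LYP-D3(BJ)/ma-def2-SVP (with p functions on hydrogen) in a conductor-like polarizable continuum model of acetonitrile came out 15.6 kcal/mol too high. On the position of that saddle point, the blind forecast that the transition state would be late does not hold: judged by how far the bond changes have come, the transition state is early. The forecast that the path would run in one stage holds: the path runs in one stage.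

How far along the stretch does each bond reach the midpoint of its change? N1-C7 reaches half of its change at 53% of the stretch of the path in which the bonds change, and C7-Br9 reaches half of its change at 45% of that stretch. In what sequence do the two bonds change? The blind forecast that C7-Br9 would change before N1-C7 along the path has the numbers leaning in its favour: they put C7-Br9 ahead, though not by enough on every measure for a firm call.

The next point again concerns N1-C7 and C7-Br9. 48% into the stretch of the path in which the bonds change, the electronic energy at B3LYP-D3(BJ)/ma-def2-SVP (with p functions on hydrogen) in a conductor-like polarizable continuum model of acetonitrile stands at 5.1 kcal/mol above the complex of the two partners; N1-C7 is 2.11 Å long (bond order 0.42), C7-Br9 is 2.44 Å long (0.45). The point at 48% of that stretch is not the path's end: its energy stands 34.0 kcal/mol above the minimum at the product end of the path. The calculation gives a -28.9 kcal/mol reaction energy in electronic energy between the minima at the two ends of the path at B3LYP-D3(BJ)/ma-def2-SVP (with p functions on hydrogen) in a conductor-like polarizable continuum model of acetonitrile.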